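Both reactants are five-membered rings with a sulfonyl sulfur in the ring and one ring double bond: `C[C:2]1=[C:1](F)[CH2:6][S:4](=O)(=O)[CH2:9]1` for the fluoro member and `C[C:2]1=[C:1](c2cccnc2)[CH2:6][S:4](=O)(=O)[CH2:9]1` for the 3-pyridyl member. In each, C1 carries the varied group and is doubly bonded to C2, which bears the methyl group. C1 is also bonded to the methylene carbon C6, C2 to the methylene carbon C9, and both of these methylene carbons are bonded to S4. The step as drawn for the fluoro member is `C[C:2]1=[C:1](F)[CH2:6][S:4](=O)(=O)[CH2:9]1>>C[C:2]([C:1](F)=[CH2:6])=[CH2:9].O=[S:4]=O`. Two bonds break, C6-S4 and C9-S4, and sulfur dioxide leaves. C6-C1 rises to a double bond, C2-C9 rises to a double bond and C1-C2 drops to a single bond, and the organic product is a diene.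

The one change between the two reactions sits on C1. No bond to C1 forms or breaks; it stands next to C2 and next to C6, which is itself bonded to S4.

The forecaster reasoned that the 3-pyridyl ring would conjugate with the forming diene and extend its delocalization. It reasoned that this would raise the donor orbital facing the departing sulfur dioxide and lower the barrier. Fluorine on C1 was expected to act mainly by inductive withdrawal, pulling electron density from the carbon framework that should donate into the leaving sulfur dioxide. The forecaster concluded that the 3-pyridyl member would have the clearly lower barrier, and it guessed a size for the gap.

For the energies, barriers are counted from the reactant at its lowest located minimum; unless something else is named they are given in electronic energy, in the gas phase, at ωB97M-V/def2-TZVP//B3LYP-D3(BJ)/def2-SVP. On the ordering of the two members, the blind forecast that the 3-pyridyl member would have the lower barrier does not hold: the barrier in electronic energy above the reactant at its lowest located minimum at ωB97M-V/def2-TZVP//B3LYP-D3(BJ)/def2-SVP in the gas phase for the 3-pyridyl member, 35.0 kcal/mol, is higher than that for the fluoro member, 33.9 kcal/mol. The blind forecast of 2.5 kcal/mol for the gap by which the 3-pyridyl member would lie below the other, both barriers taken in electronic energy above the reactant at its lowest located minimum at ωB97M-V/def2-TZVP//B3LYP-D3(BJ)/def2-SVP in the gas phase, came out 3.6 kcal/mol too large. Set side by side, the barrier in electronic energy above the reactant at its lowest located minimum at ωB97M-V/def2-TZVP//B3LYP-D3(BJ)/def2-SVP in the gas phase of the 3-pyridyl member lies 1.1 kcal/mol above that of the fluoro member. For comparison, the barrier in electronic energy above the reactant at its lowest located minimum at B3LYP-D3(BJ)/def2-SVP in the gas phase for the fluoro member, 20.0 kcal/mol, and that for the 3-pyridyl member, 20.6 kcal/mol, are about the same.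

For the transition states, bond orders are Wiberg bond orders in the IAO basis and charges are IAO charges, at B3LYP-D3(BJ)/def2-SVP. The transition state is central in both members. The group stands on C1, and C6 is its neighbour. The bond to ask about next is C6-S4. C6-S4 at the transition state of the fluoro member, 2.22 Å, is shorter than that bond at the transition state of the 3-pyridyl member, 2.41 Å. The bond on the other side of the ring is C9-S4. C9-S4 at the transition state of the 3-pyridyl member, 2.18 Å, is shorter than that bond at the transition state of the fluoro member, 2.35 Å. Within each member the two bonds to S4 can also be set against each other. C6-S4 at the transition state of the fluoro member, 2.22 Å, is shorter than C9-S4, 2.35 Å, while C6-S4 at the transition state of the 3-pyridyl member, 2.41 Å, is longer than C9-S4, 2.18 Å.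

The charges come next, atom by atom along the same two bonds. The charge on C6 at the transition state of the 3-pyridyl member, -0.30 e, is more positive than that at the transition state of the fluoro member, -0.39 e, and the charge on C9 at the transition state of the fluoro member, -0.31 e, is more positive than that at the transition state of the 3-pyridyl member, -0.35 e. At the sulfur end of both bonds, the charge on S4 at the transition state of the fluoro member, 1.54 e, and that at the transition state of the 3-pyridyl member, 1.52 e, are about the same.

The remaining question is where the step ends, with the diene and sulfur dioxide apart from each other. The reaction energy in electronic energy between the separate, relaxed molecules of the two sides at ωB97M-V/def2-TZVP//B3LYP-D3(BJ)/def2-SVP in the gas phase for the 3-pyridyl member, 19.4 kcal/mol, is higher than that for the fluoro member, 15.1 kcal/mol.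

Does a bond distance at the transition state go along with the barrier in this pair?

In this pair the lower barrier in electronic energy above the reactant at its lowest located minimum at ωB97M-V/def2-TZVP//B3LYP-D3(BJ)/def2-SVP in the gas phase goes with the shorter C6-S4 distance at the transition state.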